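The same two molecules start all four paths: `Br[c:4]1[cH:7][cH:3]o[cH:5]1`, with bromine on C4, and `O=C/[CH:2]=[CH:1]/Cl`, with chlorine on C1 and the formyl group on C2. What differs is which carbon meets which. On the two para paths C3 bonds to C2 and C5 bonds to C1; on the two meta paths C3 bonds to C1 and C5 bonds to C2. Each pairing comes in an endo and an exo form, which gives four names and four products. The endo para path is `Br[c:4]1[cH:7][cH:3]o[cH:5]1.O=C/[CH:2]=[CH:1]/Cl>>O=C[C@@H:2]1[C@H:3]2O[C@H:5]([C:4](Br)=[CH:7]2)[C@H:1]1Cl`, and the endo meta path is `Br[c:4]1[cH:7][cH:3]o[cH:5]1.O=C/[CH:2]=[CH:1]/Cl>>O=C[C@H:2]1[C@@H:5]2O[C@@H:3]([CH:7]=[C:4]2Br)[C@@H:1]1Cl`. The exo para path ends in `O=C[C@@H]1[C@@H](Cl)[C@@H]2O[C@H]1C=C2Br`, and the exo meta path ends in `O=C[C@H]1[C@H](Cl)[C@@H]2C=C(Br)[C@H]1O2`.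

Whichever pairing is taken, two new bonds form, C7-C4 rises to a double bond, C3-C7 and C4-C5 drop to single bonds, and C2-C1 drops to a single bond. At each transition state the reacting atoms form a ring of six atoms. Four names are not yet four results. What has to be known? How long are the new bonds at each transition state, and how far has their bond order changed? How high is each barrier? Can any two of the four paths be told apart by barrier at all?

The lengths come first, and for the change in bonding one definition is needed: bond orders are Wiberg bond orders in the IAO basis, at B3LYP-D3(BJ)/def2-SVP. Take the endo para path. The optimised structure has 2.53 Å for C3-C2 and 1.88 Å for C5-C1 at the transition state of the endo para path, and the two forming bonds have made 43% of their change in bond order on average. On the endo meta path the pairing changes: the calculation finds 1.87 Å for C3-C1 and 2.54 Å for C5-C2 at the transition state of the endo meta path, and the two forming bonds have made 44% of their change in bond order on average. Now the exo forms. The exo para structure shows 2.41 Å for C3-C2 and 1.93 Å for C5-C1 at the transition state of the exo para path, and the two forming bonds have made 43% of their change in bond order on average. The exo meta structure has 1.97 Å for C3-C1 and 2.33 Å for C5-C2 at the transition state of the exo meta path, and the two forming bonds have made 44% of their change in bond order on average.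

Geometry alone leaves the energies open, and one convention serves for all of them: barriers are counted from the separated molecules; unless something else is named they are given in electronic energy, in the gas phase, at ωB97M-V/def2-TZVP//B3LYP-D3(BJ)/def2-SVP. The para pairing in its endo form has a barrier on the endo para path of 18.6 kcal/mol in electronic energy above the separated molecules at ωB97M-V/def2-TZVP//B3LYP-D3(BJ)/def2-SVP in the gas phase. The meta pairing in its endo form shows a barrier on the endo meta path of 19.5 kcal/mol in electronic energy above the separated molecules at ωB97M-V/def2-TZVP//B3LYP-D3(BJ)/def2-SVP in the gas phase. Turning to the exo forms, the calculation gives a barrier on the exo para path of 20.6 kcal/mol in electronic energy above the separated molecules at ωB97M-V/def2-TZVP//B3LYP-D3(BJ)/def2-SVP in the gas phase. Beside it stands a barrier on the exo meta path of 19.7 kcal/mol in electronic energy above the separated molecules at ωB97M-V/def2-TZVP//B3LYP-D3(BJ)/def2-SVP in the gas phase.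

Can the two endo paths be separated? The barrier in electronic energy above the separated molecules at ωB97M-V/def2-TZVP//B3LYP-D3(BJ)/def2-SVP in the gas phase of the endo para path and that of the endo meta path lie 0.9 kcal/mol apart, which counts as about the same. The endo para path and the endo meta path lie too close to name a winner. And how do the exo paths stand against the endo para path? Going from the exo para path to the endo para path lowers the barrier in electronic energy above the separated molecules at ωB97M-V/def2-TZVP//B3LYP-D3(BJ)/def2-SVP in the gas phase by 2.0 kcal/mol, from 20.6 kcal/mol to 18.6 kcal/mol. For the other exo path, going from the exo meta path to the endo para path lowers the barrier in electronic energy above the separated molecules at ωB97M-V/def2-TZVP//B3LYP-D3(BJ)/def2-SVP in the gas phase by 1.1 kcal/mol, from 19.7 kcal/mol to 18.6 kcal/mol.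

That leaves the transition states themselves. Which new bond has come further in each? C5-C1 is further along than C3-C2 at the transition state of the endo para path, and C3-C1 is further along than C5-C2 at the transition state of the endo meta path. In the exo forms, at the transition state of the exo para path, C3-C2 is less advanced than C5-C1, and at the transition state of the exo meta path, C5-C2 is less advanced than C3-C1. How evenly are the two bonds made? In rising order of the synchronicity at the transition state: the endo meta path, 0.60, and the endo para path, 0.61, about the same; the exo para path, 0.68; the exo meta path, 0.76. Where along the path do these structures stand? The transition state is central in all four paths. And what of the products against the starting molecules? In rising order of the reaction energy in electronic energy between the separate, relaxed molecules of the two sides at ωB97M-V/def2-TZVP//B3LYP-D3(BJ)/def2-SVP in the gas phase: the exo meta path, -14.9 kcal/mol, and the endo meta path, -14.2 kcal/mol, and the endo para path, -14.1 kcal/mol, and the exo para path, -14.0 kcal/mol, about the same.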